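Start with what sits where in `C=CC[N:3]=[N+:8]=[N-:6].Clc1cccc([C:5]#[CH:7])c1>>C=CC[n:3]1[n:8][n:6][cH:7][c:5]1-c1cccc(Cl)c1`. N3 carries the allyl group, N8 is the central nitrogen and N6 is the bare terminal nitrogen. C5 carries the chlorophenyl ring, and C7, the alkyne terminus, carries one hydrogen. Partner A is `C=CC[N:3]=[N+:8]=[N-:6]`, which bears N3, N6 and N8, and partner B is `[CH:7]#[C:5]c1cccc(Cl)c1`, which bears C5 and C7. As drawn, from left to right, this step is a 1,3-dipolar cycloaddition of an azide to an alkyne. Two bonds form, N3-C5 and N6-C7. The product ring has five atoms.

What would one look for from the structures alone? The forecaster reasoned that both partners were closed-shell with a large frontier gap. The forecaster concluded that pairing N3 with the aryl-bearing C5 would put the barrier in the upper part of its expected range. It argued that N6 carried the main reactive coefficient of the dipole and that C7 was the more accessible alkyne terminus. N6-C7 should then be the shorter and further developed bond, while N3-C5 should trail it.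

Now the saddle point itself, where the reacting atoms form a ring of five. The optimised structure has 2.25 Å for N3-C5 and 2.11 Å for N6-C7 at the transition state. The forecast of 2.32 Å for N3-C5 came out 0.07 Å too long, which counts as a hit. The forecast of 2.17 Å for N6-C7 came out 0.06 Å too long, which counts as a hit. For scale, the finished ring has N3-C5 measuring 1.37 Å at the product end of the path and N6-C7 measuring 1.36 Å.

Next, the bonding. By bond order is meant the Wiberg bond order in the IAO basis, by charge the IAO charge, at B3LYP-D3(BJ)/def2-SVP. How far has each new bond come? The saddle point holds N3-C5 with a bond order of 0.24 at the transition state and N6-C7 with a bond order of 0.33. The drawn multiple bonds stand at N3-N8 with a bond order of 1.48, N8-N6 with a bond order of 2.08 and C5-C7 with a bond order of 2.49. N3-C5 has made 19% of its change in bond order, and N6-C7 has made 24% of its change in bond order. The two forming bonds have made 22% of their change in bond order on average. Alongside that stands a synchronicity of 0.88 at the transition state. This is an early transition state, and the path runs in one stage. Now the relative progress of the two new bonds. The blind forecast that N6-C7 would be further along than N3-C5 at the transition state has the numbers leaning in its favour: they put N6-C7 ahead, though not by enough on every measure for a firm call.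

On to the energy. Unless something else is named, barriers are counted from the separated molecules and given in electronic energy, in the gas phase, at ωB97M-V/def2-TZVP//B3LYP-D3(BJ)/def2-SVP. How high is the climb from the two molecules to the saddle point? The calculation gives a barrier of 18.9 kcal/mol in electronic energy above the separated molecules at ωB97M-V/def2-TZVP//B3LYP-D3(BJ)/def2-SVP in the gas phase. The blind forecast of 24.0 kcal/mol for the barrier in electronic energy above the separated molecules at ωB97M-V/def2-TZVP//B3LYP-D3(BJ)/def2-SVP in the gas phase came out 5.1 kcal/mol too high.

Next question for these notes: what does it cost to bend each partner into shape, and what comes back once they interact? The electronic distortion energy of partner B at B3LYP-D3(BJ)/def2-SVP in the gas phase, 7.9 kcal/mol, is smaller than that of partner A, 19.9 kcal/mol. The 19.9 kcal/mol of electronic energy to distort partner A, the 7.9 kcal/mol of electronic energy to distort partner B and the electronic interaction energy of -15.9 kcal/mol between them add up to the barrier of 11.9 kcal/mol in electronic energy above the separated molecules at B3LYP-D3(BJ)/def2-SVP in the gas phase.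

Last question: where does the step end? Past the saddle point comes a reaction energy of -75.1 kcal/mol in electronic energy between the separate, relaxed molecules of the two sides at ωB97M-V/def2-TZVP//B3LYP-D3(BJ)/def2-SVP in the gas phase.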